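`O=[S@@:9]1[O:7][CH2:6][CH:2]=[CH:3][C@H:5]1c1ccncc1>>O=[S:9]=[O:7].c1cc(/[CH:5]=[CH:3]/[CH:2]=[CH2:6])ccn1`

`COC[C@@H:5]1[CH:3]=[CH:2][CH2:6][O:7][S@:9]1=O>>COC/[CH:5]=[CH:3]/[CH:2]=[CH2:6].O=[S:9]=[O:7]`

Taken from left to right as drawn, the one reaction is a retro-hetero-Diels-Alder loss of sulfur dioxide from a sultine to a diene and so is the other.

The 4-pyridyl member and the methoxymethyl member have the same six-membered ring on their left-hand side, built from S9, O7, C6, C2, C3 and C5, with a double bond between C2 and C3 and one further oxygen on S9 outside the ring. On the right-hand side of each stand two separate molecules: sulfur dioxide, which holds S9, O7 and that further oxygen, and an open-chain diene with the carbon sequence C5, C3, C2, C6. Two bonds of the left-hand side are gone on the right: C5-S9 and C6-O7. C5-C3 rises to a double bond, and so does C2-C6. O7-S9 also rises to a double bond, and C3-C2 drops to a single bond. The one group that is changed stands on C5, an atom whose bonds change, on both sides of each reaction. In the 4-pyridyl member, C5 is joined to the pyridine ring through the ring carbon opposite its nitrogen. In the methoxymethyl member, C5 is joined to a methylene carbon that bears a methoxy group. On the left-hand side, C5 is the ring atom bonded to S9; on the right-hand side, it is one end of the diene.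

A reaction energy is, for both members, the difference between the separate, relaxed molecules of the two sides, left-hand side subtracted from right-hand side; two reaction energies within 1.0 kcal/mol of each other are too close to call; otherwise the more negative one is named as the lower; the four reaction energies are electronic energies, computed for the gas phase; reactants and products keep the structures optimised at B3LYP-D3(BJ)/def2-SVP, at whichever level their energy is computed.

At B3LYP-D3(BJ)/def2-SVP, 11.1 kcal/mol is computed as the reaction energy of the 4-pyridyl member, 15.2 kcal/mol as that of the methoxymethyl member: the 4-pyridyl member is lower in reaction energy by 4.1 kcal/mol.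

For the reaction energy at ωB97M-V/def2-TZVP the calculation returns 5.9 kcal/mol for the 4-pyridyl member and 8.7 kcal/mol for the methoxymethyl member: the 4-pyridyl member is lower in reaction energy by 2.8 kcal/mol.

Run the methoxymethyl member's reaction forwards and the 4-pyridyl member's backwards, on paper: the energy of that exchange is the methoxymethyl member's reaction energy less the 4-pyridyl member's.

Putting ωB97M-V/def2-TZVP in place of B3LYP-D3(BJ)/def2-SVP shifts the 4-pyridyl member's reaction energy by -5.2 kcal/mol and the methoxymethyl member's by -6.5 kcal/mol; the difference between the two changes by 1.3 kcal/mol, from +4.1 kcal/mol to +2.8 kcal/mol.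

The count for this class covers 240 pairs built from 221 reactions: a pair's difference changes by a median of 0.4 kcal/mol, against 5.6 kcal/mol for a reaction energy alone, both as sizes; in eight pairs out of ten the change is 1.4 kcal/mol or less; 132 pairs can be ranked at B3LYP-D3(BJ)/def2-SVP, and at ωB97M-V/def2-TZVP the ranking is unchanged in 105, reversed in none and lost, as too close, in 27; that count includes this pair.

For one more pair from the class, carry the difference at B3LYP-D3(BJ)/def2-SVP over unchanged; eight times out of ten the difference at ωB97M-V/def2-TZVP lies within 1.4 kcal/mol of that; in 105 of the 132 ranked pairs the lower member stays the same; for a single reaction energy the median shift is 5.6 kcal/mol, two times the difference's 0.4 kcal/mol or more; the accuracy of either level is not what these counts test.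

In this pair the difference changes by 1.3 kcal/mol, within the rule's 1.4 kcal/mol; and the 4-pyridyl member keeps the lower reaction energy from B3LYP-D3(BJ)/def2-SVP to ωB97M-V/def2-TZVP.

How often such an estimate holds was counted on some computed cases of the class; for further cases it may hold less often.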